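Take the drawing and look at what sits on the reacting atoms: `CC(C)/[CH:4]=[N+:7](/C)[CH2-:8].Br[C:5]#[CH:2]>>CC(C)[C@@H:4]1[N:7](C)[CH2:8][C:5](Br)=[CH:2]1`. On the left you have a molecule with three atoms in a row, C4, N7 and C8. C4 carries an isopropyl group and one hydrogen, and a double bond ties it to N7. N7 holds a methyl group and the formal positive charge. C8 is a methylene end, bonded to N7, and it holds the formal negative charge. The two outer atoms of that row thus differ: one bears a branched alkyl group and a hydrogen, the other two hydrogens. Beside it you have the second partner, with two carbons: C5 carries the bromine, C2 carries a hydrogen, and a triple bond joins them. As drawn, from left to right, this step is a 1,3-dipolar cycloaddition of an azomethine ylide to an alkyne.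

Now read the right-hand side of the arrow. Two bonds form, C4-C2 and C8-C5. Each end of the row is joined to one end of the triple bond, so a ring closes, and the ring in the product holds five atoms: C4, N7, C8, C5 and C2. C4-N7 drops to a single bond. The triple bond C2-C5 drops to a double bond. In the ring, N7 keeps its methyl group, C4 its isopropyl group and C5 its bromine, and the drawing marks C4 as a stereocentre. The formal charges on N7 and C8 are gone as drawn.

We now walk along the path from the reactant end. In what follows, the level here is B3LYP-D3(BJ)/def2-SVP in the gas phase and the kind of energy electronic energy, save where another is named; a barrier is measured from the complex of the two partners. Also, charges are IAO charges and bond orders are Wiberg bond orders in the IAO basis.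

Put your eye on C4-C2 and C8-C5: once 1% of the stretch of the path in which the bonds change lies behind, the electronic energy at B3LYP-D3(BJ)/def2-SVP in the gas phase has come to 1.0 kcal/mol above the complex of the two partners; C4-C2 measures 2.83 Å (bond order 0.07), C8-C5 measures 2.83 Å (0.08).

How high is the barrier? You get a barrier of 1.6 kcal/mol in electronic energy above the complex of the two partners at B3LYP-D3(BJ)/def2-SVP in the gas phase. Beside it stands a barrier of 2.8 kcal/mol in electronic energy above the complex of the two partners at ωB97M-V/def2-TZVP//B3LYP-D3(BJ)/def2-SVP in the gas phase.

Where does the transition state lie? 14% of the stretch of the path in which the bonds change lies before the transition state. Note that judged by how far the bond changes have come at the transition state, 12% on average (under 40% early, over 60% late), the transition state is early; the per cent of the stretch says where it lies on the way, which is another measure. Along the route, the path runs in two stages through a single transition state, with no minimum between them.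

What has become of C4-C2 and C8-C5 by the close of the stretch? Once 99% of the stretch of the path in which the bonds change lies behind, the electronic energy at B3LYP-D3(BJ)/def2-SVP in the gas phase has come to 71.6 kcal/mol below the complex of the two partners; C4-C2 measures 1.66 Å (bond order 0.93), C8-C5 measures 1.53 Å (0.99).

Mark this: the point at 99% of that stretch is not the path's end: its energy stands 15.1 kcal/mol above the minimum at the product end of the path. The calculation finds a reaction energy of -86.7 kcal/mol in electronic energy between the minima at the two ends of the path at B3LYP-D3(BJ)/def2-SVP in the gas phase.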